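A: Start with the groups in `F[C@H:9]([CH2:8][CH:7]=[CH2:3])[C:5](F)=[CH2:6]>>F/[CH:9]=[C:5](\F)[CH2:6][CH2:3][CH:7]=[CH2:8]`: one fluorine sits on C9, another sits on C5, and those two carbons are joined to each other.

B: And the remaining reacting atoms?

A: They carry hydrogens alone. C8 has two, C7 has one, and C3 and C6 are methylene ends.

B: Which bonds change?

A: C3-C6 forms and C8-C9 breaks. C7-C8 rises to a double bond. C9-C5 rises to a double bond. C3-C7 drops to a single bond. C5-C6 drops to a single bond.

B: What kind of step is that?

A: As drawn, from left to right, this step is a Cope rearrangement.

B: And its shape?

A: In the calculation the reacting atoms form a ring of six atoms at the transition state, and that ring is a chair.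

B: What should the two fluorines do to the climb?

A: The forecaster reasoned that partial radical character would build on C9. It argued that the fluorine there should lower the barrier slightly through lone-pair donation and inductive pull. The fluorine on C5 was thought to have a small effect. The forecaster expected a barrier a little below that of a simple unsubstituted diene.

B: And the energy of the product?

A: The forecaster reasoned that the product would benefit from a more substituted double bond. It argued that moving a fluorine from a saturated carbon onto a doubly bonded one should cost energy. These two effects were expected to roughly cancel, and the step should end slightly uphill.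

B: Now the calculation. How high is the climb?

A: What follows is electronic energy at ωB97M-V/def2-TZVP on geometries from B3LYP-D3(BJ)/def2-SVP in the gas phase, with each barrier counted from the reactant at its lowest located minimum, wherever nothing else is named. The calculation finds a 42.4 kcal/mol barrier at ωB97M-V/def2-TZVP//B3LYP-D3(BJ)/def2-SVP in the gas phase, in electronic energy, above the reactant at its lowest located minimum.

B: The blind forecast of 31.0 kcal/mol for the barrier in electronic energy above the reactant at its lowest located minimum at ωB97M-V/def2-TZVP//B3LYP-D3(BJ)/def2-SVP in the gas phase proved 11.4 kcal/mol too low. What happens when the functional and basis set change?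

A: With the saddle point and the minima on both sides kept as optimised at B3LYP-D3(BJ)/def2-SVP, the barrier in electronic energy above the reactant at its lowest located minimum in the gas phase comes to 37.2 kcal/mol at B3LYP-D3(BJ)/def2-SVP, 38.3 kcal/mol at B3LYP/6-31G(d), 39.9 kcal/mol at M06-2X/6-31G(d), 40.5 kcal/mol at M06-2X/def2-TZVP and 42.4 kcal/mol at ωB97M-V/def2-TZVP.

B: Set those against the geometry's own level, one at a time.

A: With B3LYP-D3(BJ)/def2-SVP as the reference, B3LYP/6-31G(d)//B3LYP-D3(BJ)/def2-SVP gives a barrier, counted from the reactant at its lowest located minimum, that is 1.1 kcal/mol higher, in electronic energy in the gas phase. Next, with B3LYP-D3(BJ)/def2-SVP as the reference, M06-2X/6-31G(d)//B3LYP-D3(BJ)/def2-SVP gives a barrier, counted from the reactant at its lowest located minimum, that is 2.7 kcal/mol higher, in electronic energy in the gas phase. Then, with B3LYP-D3(BJ)/def2-SVP as the reference, M06-2X/def2-TZVP//B3LYP-D3(BJ)/def2-SVP gives a barrier, counted from the reactant at its lowest located minimum, that is 3.3 kcal/mol higher, in electronic energy in the gas phase.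

B: What about a continuum around the molecule?

A: At B3LYP-D3(BJ)/def2-SVP, in electronic energy, a conductor-like polarizable continuum model of toluene in place of the gas phase moves the barrier, counted from the reactant at its lowest located minimum, by 0.2 kcal/mol: the two values count as about the same. Next, at B3LYP-D3(BJ)/def2-SVP, in electronic energy, the SMD (solvation model based on density) continuum model of toluene in place of the gas phase moves the barrier, counted from the reactant at its lowest located minimum, by 0.6 kcal/mol: the two values count as about the same. Then, at B3LYP-D3(BJ)/def2-SVP, in electronic energy, a conductor-like polarizable continuum model of acetonitrile in place of the gas phase moves the barrier, counted from the reactant at its lowest located minimum, by 0.5 kcal/mol: the two values count as about the same.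

B: Where does the step lead?

A: The path has a 4.4 kcal/mol reaction energy at ωB97M-V/def2-TZVP//B3LYP-D3(BJ)/def2-SVP in the gas phase, in electronic energy, between the minima at the two ends of the path.

B: And at the level of the geometries?

A: That path has a 3.4 kcal/mol reaction energy at B3LYP-D3(BJ)/def2-SVP in the gas phase, in electronic energy, between the minima at the two ends of the path.

B: And between the two lowest minima?

A: The step shows a 4.8 kcal/mol reaction energy at ωB97M-V/def2-TZVP//B3LYP-D3(BJ)/def2-SVP in the gas phase, in electronic energy, between the reactant and the product, each at its lowest located minimum.

B: The blind forecast of 1.5 kcal/mol for the reaction energy in electronic energy between the reactant and the product, each at its lowest located minimum at ωB97M-V/def2-TZVP//B3LYP-D3(BJ)/def2-SVP in the gas phase proved 3.3 kcal/mol too low.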